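`Brc1ccc([C:2]([CH:9]=[CH2:6])=[N+:5]=[N-:3])cc1`

How high is the barrier of this step, and how far does that number depend on the calculation behind it?

Let us take it slowly and begin with the drawing. C2 carries three things: a benzene ring with a bromine atom para to C2, a vinyl group made of C9 and C6, and a diazo group made of N5 and N3. Here is the step as drawn: `Brc1ccc([C:2]([CH:9]=[CH2:6])=[N+:5]=[N-:3])cc1>>Brc1ccc([C:2]2=[CH:9][CH2:6][N:3]=[N:5]2)cc1`. The step drawn here, read from left to right, is a 1,5-electrocyclisation of a vinyldiazo compound to a 3H-pyrazole.

Now read the left side with care. The atoms C6, C9, C2, N5 and N3 make an open chain of five, and C2 stands in its middle. C6 is a methylene end with two hydrogens, double-bonded to C9, and C9 bears one hydrogen. C2 bears no hydrogen. N5, the inner nitrogen of the diazo group, carries a formal positive charge, and N3, the terminal nitrogen, carries a formal negative charge. On the left, N3 is bonded to N5 alone, and C6 has C9 as its one heavy neighbour.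

The two ends of the chain are C6 and N3, and C6-N3 is the one bond that forms. C6-C9 drops to a single bond. C9-C2 rises to a double bond, and C2-N5 drops to a single bond. N5-N3 is drawn as a double bond on both sides. No hydrogen moves, and the bromine and the benzene ring keep their places on the drawing.

New on the right is a five-membered ring closed by C6-N3, with C6 now a ring methylene and both formal charges gone.

Barriers from the reactant at its lowest located minimum, in electronic energy, in the gas phase, on geometries optimised at B3LYP-D3(BJ)/def2-SVP. From B3LYP-D3(BJ)/def2-SVP to B3LYP-D3(BJ)/def2-TZVP this step's barrier goes from 23.7 kcal/mol to 23.9 kcal/mol: by +0.2 kcal/mol. That move has a median of 0.0 kcal/mol in its class (54 steps computed alike) and runs from -0.8 kcal/mol to +0.2 kcal/mol in eight of ten: this step lies at the upper edge of that span. Between B3LYP-D3(BJ)/def2-SVP and B3LYP-D3(BJ)/def2-TZVP the class's median move is small, 0.0 kcal/mol: on a next step of this class computed alike it is the allowance that counts: 0.8 kcal/mol around the barrier at B3LYP-D3(BJ)/def2-SVP with the median added, as in eight of ten or more of these steps. For this step too the sum came within the allowance: 23.7 kcal/mol, 0.2 kcal/mol from its barrier at B3LYP-D3(BJ)/def2-TZVP.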